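`F/[CH:5]=[CH:1]/[CH:2]=[CH2:3].COc1ccccc1[CH:7]=[O:8]`

The bonds we have to make are C3-C7 and C5-O8, and we write them out on the board in the step as drawn: `F/[CH:5]=[CH:1]/[CH:2]=[CH2:3].COc1ccccc1[CH:7]=[O:8]>>COc1ccccc1[C@@H:7]1[CH2:3][CH:2]=[CH:1][C@H:5](F)[O:8]1`. Let us go round the atoms. C3 is the methylene end of the four-carbon chain, and it takes on C7, the aldehyde carbon that carries the benzene ring with its methoxy group. C5 is the carbon with the fluorine, and it takes on the aldehyde oxygen O8. As drawn, from left to right, this step is a hetero-Diels-Alder reaction of a diene with a heterodienophile. Along the way, C7-O8 drops to a single bond, C3-C2 drops to a single bond, C1-C5 drops to a single bond, and C2-C1 rises to a double bond. Reading along the product, C7, C3, C2, C1, C5 and O8 close into a six-membered ring, with the fluorine on C5 and the benzene ring on C7.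

The saddle point and the minima on both sides are optimised at B3LYP-D3(BJ)/def2-SVP; at that saddle point the reacting atoms form a ring of six atoms, and the shape is endo. Every other level we look at today is a single point on those structures. Two questions go on the board. How high is the barrier at the geometry's own level? And what do the barrier and the reaction energy read at each other level?

Here the level is B3LYP-D3(BJ)/def2-SVP in the gas phase, energies are told in electronic energy and a barrier is measured from the separated molecules, save where something else is named. For the climb to the saddle point, the calculation gives a barrier of 16.2 kcal/mol above the separated molecules, in electronic energy at B3LYP-D3(BJ)/def2-SVP in the gas phase. For the step as a whole we write down a reaction energy that comes to -28.1 kcal/mol between the separate, relaxed molecules of the two sides, in electronic energy at B3LYP-D3(BJ)/def2-SVP in the gas phase.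

Now we keep the basis set and change the functional. This single point brings a barrier of 13.7 kcal/mol above the separated molecules, in electronic energy at PBE0-D3(BJ)/def2-SVP//B3LYP-D3(BJ)/def2-SVP in the gas phase. Beside it we note a reaction energy that comes to -36.3 kcal/mol between the separate, relaxed molecules of the two sides, in electronic energy at PBE0-D3(BJ)/def2-SVP//B3LYP-D3(BJ)/def2-SVP in the gas phase. Going from B3LYP-D3(BJ)/def2-SVP to PBE0-D3(BJ)/def2-SVP//B3LYP-D3(BJ)/def2-SVP, in electronic energy in the gas phase, lowers the barrier, counted from the separated molecules, by 2.5 kcal/mol.

Next we keep that functional and change the basis set. On the board goes a barrier of 16.7 kcal/mol above the separated molecules, in electronic energy at PBE0-D3(BJ)/def2-TZVP//B3LYP-D3(BJ)/def2-SVP in the gas phase. For the two ends of the step we note a reaction energy that comes to -30.4 kcal/mol between the separate, relaxed molecules of the two sides, in electronic energy at PBE0-D3(BJ)/def2-TZVP//B3LYP-D3(BJ)/def2-SVP in the gas phase. Going from B3LYP-D3(BJ)/def2-SVP to PBE0-D3(BJ)/def2-TZVP//B3LYP-D3(BJ)/def2-SVP, in electronic energy in the gas phase, moves the barrier, counted from the separated molecules, by 0.5 kcal/mol: the two values count as about the same.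

Our last level differs from the geometry's own in both functional and basis set. Its single point brings a barrier of 22.0 kcal/mol above the separated molecules, in electronic energy at ωB97X-D/6-311+G(d,p)//B3LYP-D3(BJ)/def2-SVP in the gas phase. Beside it stands a reaction energy that comes to -28.3 kcal/mol between the separate, relaxed molecules of the two sides, in electronic energy at ωB97X-D/6-311+G(d,p)//B3LYP-D3(BJ)/def2-SVP in the gas phase. Going from B3LYP-D3(BJ)/def2-SVP to ωB97X-D/6-311+G(d,p)//B3LYP-D3(BJ)/def2-SVP, in electronic energy in the gas phase, raises the barrier, counted from the separated molecules, by 5.8 kcal/mol.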